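Let me start with what the forecaster had in front of it. It could see the structures, the bonds that change, the level and the medium. It could see no number from the calculation. I begin from the same place and read the drawing.

The reaction as drawn is `[BH3-:6][NH3+:7].Fc1c(F)c(F)c([C:5](C(F)(F)F)=[O:4])c(F)c1F>>[BH2:6][NH2:7].Fc1c(F)c(F)c([C@H:5](C(F)(F)F)[OH:4])c(F)c1F`. The step drawn here, read from left to right, is a transfer of two hydrogens from an amine borane to a carbonyl group. Partner A is `[BH3-:6][NH3+:7]`, which bears H6, B6, N7 and H7, and partner B is `[O:4]=[C:5](c1c(F)c(F)c(F)c(F)c1F)C(F)(F)F`, which bears O4 and C5.

Now I read the atoms one by one. H6 sits on B6. H7 sits on N7. C5 carries the trifluoromethyl group and the pentafluorophenyl ring, and it is double-bonded to O4. The drawing asks for two new bonds, H7-O4 and H6-C5. H7-N7 and B6-H6 break. C5-O4 drops to a single bond. B6 and N7 stay joined on both sides of the arrow. That settles what has to move, and I commit to it.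

Next comes the forecaster's reasoning. The forecaster reasoned that no charge would be created overall. It reasoned that the barrier should benefit from that. The forecaster thought the trifluoromethyl group and the pentafluorophenyl ring would pull electron density from C5. It reasoned that this pull should lower the barrier further. It argued that the same pull should bring the transition state earlier along the path. The forecaster judged B6-H6 weak and polarized toward hydrogen, so H6 should already stand partway to C5. The forecaster judged H7-N7 strong, so that bond should be only modestly stretched at the saddle point. The forecaster concluded that the saddle point should sit on the early side of the path.

Now I turn to the calculation, and I take the saddle point itself. It has a single imaginary frequency of 570i cm-1. One motion crosses it, and I want its makeup. H6-C5 makes up 58% of the stretching of the four forming and breaking bonds in the imaginary mode.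

I begin with H6-C5. The product end has H6-C5 measuring 1.10 Å at the product end of the path, and the saddle point has H6-C5 measuring 1.42 Å at the transition state. The forecast of 1.50 Å for H6-C5 came out 0.08 Å too long, which counts as a hit.

Nitrogen's hydrogen is my next stop. The path opens with H7-N7 measuring 1.02 Å at the reactant end of the path and reaches H7-N7 measuring 1.10 Å at the transition state. The forecast of 1.12 Å for H7-N7 came out 0.02 Å too long, which counts as a hit.

Two bonds remain. The calculation has B6-H6 measuring 1.23 Å at the reactant end of the path and B6-H6 measuring 1.37 Å at the transition state. On the oxygen side, the saddle point has H7-O4 measuring 1.46 Å and the path closes with H7-O4 measuring 0.97 Å at the product end of the path.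

Lengths alone will not do, and I need a measure of bonding. The bond orders are of Wiberg's kind, in the IAO basis and the charges are IAO charges, at B3LYP-D3(BJ)/def2-SVP. Charge comes before the bonds. Partner A has given up 0.33 e of charge at the transition state, and partner B has taken up 0.33 e of charge at the transition state.

How far have the four bonds come? H6-C5 has made 42% of its change in bond order at the transition state, and B6-H6 has made 46% of its change in bond order. On the proton's side, H7-N7 has made 26% of its change in bond order, and H7-O4 has made 27% of its change in bond order. Averaged over the set, the four forming and breaking bonds have made 35% of their change in bond order on average. The computed structure also has a synchronicity of 0.83 at the transition state.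

Where on the path does that place the saddle point? The blind forecast that the transition state would be early holds: the saddle point is early.

I am ready for energies. The level is ωB97M-V/def2-TZVP//B3LYP-D3(BJ)/def2-SVP in the gas phase and the energies are given in electronic energy, unless something else is named; a barrier is counted from the separated molecules. I look at the orbitals of the two partners. The gap from the HOMO of partner A to the LUMO of partner B at B3LYP-D3(BJ)/def2-SVP, 4.4 eV, is smaller than the gap from the HOMO of partner B to the LUMO of partner A at B3LYP-D3(BJ)/def2-SVP, 8.0 eV.

Then I price the change of shape. It takes 16.3 kcal/mol of electronic energy to distort partner A into its transition-state shape at B3LYP-D3(BJ)/def2-SVP in the gas phase. It takes 14.2 kcal/mol of electronic energy to distort partner B into its transition-state shape at B3LYP-D3(BJ)/def2-SVP in the gas phase. Against those two costs stands an electronic interaction energy of -37.9 kcal/mol between the two distorted partners at the transition state at B3LYP-D3(BJ)/def2-SVP in the gas phase.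

Over the whole step, the calculation has a -33.9 kcal/mol reaction energy in electronic energy between the separate, relaxed molecules of the two sides at ωB97M-V/def2-TZVP//B3LYP-D3(BJ)/def2-SVP in the gas phase.

That leaves the barrier, counted from two starting points. The calculation gives a barrier of 8.9 kcal/mol in electronic energy above the complex of the two partners at ωB97M-V/def2-TZVP//B3LYP-D3(BJ)/def2-SVP in the gas phase. The other count is a barrier of -1.2 kcal/mol in electronic energy above the separated molecules at ωB97M-V/def2-TZVP//B3LYP-D3(BJ)/def2-SVP in the gas phase. The blind forecast of 14.0 kcal/mol for the barrier in electronic energy above the separated molecules at ωB97M-V/def2-TZVP//B3LYP-D3(BJ)/def2-SVP in the gas phase came out 15.2 kcal/mol too high.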